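Student: What happens to the bonds when this cyanate becomes an isocyanate?

Tutor: Let us read the drawing together, atom by atom, and keep the labels in front of us. Here is the step as drawn: `Clc1ccc(/[CH:2]=[CH:6]\[CH2:5][O:1][C:4]#[N:9])cc1>>Clc1ccc([C@H:2]([N:9]=[C:4]=[O:1])[CH:6]=[CH2:5])cc1`

On the left, C2 carries the chlorophenyl ring and a hydrogen, and it is double-bonded to C6. C6 is joined to C5, a methylene carbon, and C5 bears O1. O1 is bonded to C4, and C4 is triple-bonded to N9, which gives the cyanate group at the end of the chain. The chlorine stands on the ring opposite the chain, and the drawing leaves it untouched.

On the right, C2 still carries the ring and the hydrogen, and now it also bears N9. C6 and C5 share the double bond, with C5 as a methylene end. C4 remains joined to both N9 and O1, with a double bond to each. C2 now holds four different groups, and the drawing marks it as a stereocentre.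

Compare the two sides. N9-C2 forms and O1-C5 breaks. C5-C6 rises to a double bond, C6-C2 drops to a single bond, and C4-O1 rises to a double bond. N9-C4 is triple on the left and double on the right. The chain runs N9, C4, O1, C5, C6, C2, so a bond between N9 and C2 closes a ring of six atoms.

The step drawn here, read from left to right, is a [3,3]-sigmatropic rearrangement of an allylic cyanate or thiocyanate to an isocyanate or isothiocyanate.

One convention for the energies: barriers are counted from the minimum at the reactant end of the path; unless something else is named they are given in electronic energy, in the gas phase, at B3LYP-D3(BJ)/def2-SVP. One for the bonds: bond orders are Wiberg bond orders in the IAO basis.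

Keep your eye on two contacts, N9-C2 and O1-C5.

3% of the way along the stretch of the path in which the bonds change the electronic energy at B3LYP-D3(BJ)/def2-SVP in the gas phase lies 6.4 kcal/mol above the minimum at the reactant end of the path; N9-C2 measures 2.84 Å (bond order 0.02), O1-C5 measures 1.57 Å (0.76).

Where does the transition state lie?

The transition state is reached at 29% of the stretch of the path in which the bonds change. The calculation places it at a barrier of 13.3 kcal/mol above the minimum at the reactant end of the path, in electronic energy at B3LYP-D3(BJ)/def2-SVP in the gas phase. Beside it stands a barrier of 18.4 kcal/mol above the minimum at the reactant end of the path, in electronic energy at ωB97M-V/def2-TZVP//B3LYP-D3(BJ)/def2-SVP in the gas phase.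

Which of the two bonds has come further at that point?

At the transition state, O1-C5 is further along than N9-C2.

And do the two bonds change together or one after the other?

Along the path N9-C2 lags behind O1-C5. In figures, O1-C5 is half changed at 23% of the stretch of the path in which the bonds change, and N9-C2 is half changed at 65% of that stretch. Along the path the bonds change in one stage.

Turn once more to N9-C2 and O1-C5.

74% of the way along the stretch of the path in which the bonds change the electronic energy at B3LYP-D3(BJ)/def2-SVP in the gas phase lies 0.5 kcal/mol below the minimum at the reactant end of the path; N9-C2 measures 1.86 Å (bond order 0.62), O1-C5 measures 2.61 Å (0.04).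

The point at 74% of that stretch is not the path's end: its energy stands 28.0 kcal/mol above the minimum at the product end of the path.

The step has a reaction energy between the minima at the two ends of the path, in electronic energy at B3LYP-D3(BJ)/def2-SVP in the gas phase that comes to -28.5 kcal/mol.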